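`O=[C:7]=[CH2:4].C=[CH:2][C:3](=O)C#N`

Which bonds have to be made and broken among C2, C3, C4 and C7 in `O=[C:7]=[CH2:4].C=[CH:2][C:3](=O)C#N>>C=[CH:2][C:7](=O)[CH2:4][C:3](=O)C#N`? Sorted by what happens to the bonds, this step stands with steps that start from two molecules, from a public data set, recomputed at one level, in which likewise two carbon-carbon bonds form, a carbon-carbon bond breaks and a carbon-carbon double bond becomes a single bond. The class takes in which changing bonds share an atom and leaves out all else in a structure; in size the members go up to 10 non-hydrogen atoms.

You have two molecules and four labelled atoms to follow, so look at what each atom carries. Take ketene, `[CH2:4]=[C:7]=O`. C4 is a methylene carbon with two hydrogens, double-bonded to C7, and C7 carries a doubly bonded oxygen as its only other neighbour. The partner is acryloyl cyanide, `C=[CH:2][C:3](=O)C#N`. What sits at C3? A carbonyl oxygen, a cyano group and C2. And C2? It is the inner carbon of a vinyl group, with one hydrogen and a double bond to the methylene end.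

Now read the changes off the labels. C3-C2 breaks. C7-C2 forms, joining the central carbon of the ketene to the vinyl group. C4-C3 forms, joining the methylene carbon of the ketene to the carbon that bears the cyano group. C4-C7 drops to a single bond. What do the reacting atoms make at the saddle point? C2, C3, C4 and C7 form a ring of four atoms there. And what is new in the product, `C=[CH:2][C:7](=O)[CH2:4][C:3](=O)C#N`? C4 now stands between two carbonyl carbons: C7 bears the vinyl group, C3 the cyano group.

B3LYP-D3(BJ)/def2-SVP, gas phase, for energies, geometries and harmonic frequencies alike; in this class two molecules meet at the saddle point, and both barriers count from the separated molecules. No vibration is ever at rest; what all of them keep at absolute zero is the zero-point energy, and its change enters the barrier. This step has an electronic barrier of 50.0 kcal/mol; with zero-point energy it stands at 51.0 kcal/mol: a correction of +1.0 kcal/mol. 186 of this class's steps give a median correction of +0.9 kcal/mol; their middle four fifths span +0.1 kcal/mol to +1.5 kcal/mol; the step told here lies inside that range. A margin of 0.8 kcal/mol around the electronic barrier plus 0.9 kcal/mol took in at least four in five of these steps: keep it for a further step. The rule's answer for this step is 50.9 kcal/mol, the calculated barrier 51.0 kcal/mol; they part by 0.1 kcal/mol: inside the margin.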